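`[Pd+:3]<-1([CH2:2][CH2:5]c2ccc(c(c2[C@H](n2c3c(nc2)cnc(Br)c3)C)Cl)C2CC2)<-[P:1](CC[P:6]1(C(C)C)C(C)C)(C(C)C)C(C)C`

I start with the organic partner: a chain in which C2 is bonded to Pd3, C5 is bonded to C2, and C5 carries H5 and an aryl ring. That ring holds a chlorine, a cyclopropyl group and, beside the ring carbon joined to C5, a methyl-bearing carbon joined to a bromo-substituted imidazopyridine. Here is the step I am reading.

`[Pd+:3]<-1([CH2:2][CH2:5]c2ccc(c(c2[C@H](n2c3c(nc2)cnc(Br)c3)C)Cl)C2CC2)<-[P:1](CC[P:6]1(C(C)C)C(C)C)(C(C)C)C(C)C>>[PdH+:3]<-1<-2(<-[P:6](C(C)C)(CC[P:1]2(C(C)C)C(C)C)C(C)C)<-[CH2:2]=[CH:5]1c1c([C@@H](C)n2cnc3cnc(Br)cc32)c(c(cc1)C1CC1)Cl`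

As drawn, the step is a beta-hydride elimination at cationic palladium. An arrow marks a ligand atom that lends electrons to the metal, and arrows from neighbouring carbons stand for one side-on hold. By the drawing, Pd3-H5 forms, and C5-H5 breaks; C5 joins Pd3 as part of the bound alkene. The neural network potential OrbMol v2 gave energies and coordinates. What sits on Pd3? The ligands of Pd3 at the start include bis(diisopropylphosphino)ethane. The drawing leaves it out, but at the start H5 and C5 are already held by Pd3, an agostic contact. The whole is a singly charged cation, treated without a counterion. At the start C2 stands across Pd3 from P6, at the end the former H5 from P1, and no rearranged form was computed.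

A forecast came first, and it saw the kind of step, the drawing and a short note on the start, and no number. The forecaster reasoned that H5 already leaned on cationic Pd3 with its bond to C5 stretched, and it pictured a shallow slide of H5 onto the metal over a small barrier. It judged that the electron-rich diphosphine kept the metal able to donate into the breaking bond, which helped cleavage. It took the chelate as fixing the geometry, with the new hydride forced opposite P1, an unfavourable pairing of strong donors that ought to keep the product uphill of the start, and with the alkene of C2 and C5 opposite P6. It counted C5 as benzylic, giving up its hydrogen somewhat more easily, but it felt that the crowded ortho substituent twisted the ring and limited any gain in conjugation, while the isopropyl groups pressed on the aryl-substituted alkene, which held cationic palladium less tightly than a simple alkene. Since the product was the higher partner, it placed the saddle point late, near the hydride-alkene form, with Pd3-H5 almost a full bond and C5-H5 largely broken.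

Now I turn to what the calculation gave. I keep that forecast beside me and read the numbers in turn. OrbMol v2 aims to copy ωB97M-V/def2-TZVPD; a small network trained at that level on similar steps corrected its electronic energies. Zero-point energy is left out of the electronic energies, while a hydrogen moves in this step. Gas-phase electronic energy is meant, measured from the first minimum. I find a saddle point 8.0 kcal/mol above the start. A single starting conformer underlies the barrier. The guess of 6.0 kcal/mol for the barrier lay 2.0 kcal/mol too low. The second minimum sits 4.8 kcal/mol above the first. The guess for end minus start, 4.0 kcal/mol, ended up 0.8 kcal/mol too low.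

I turn to the distances. At the saddle point Pd3-H5 is 1.61 Å, after the step 1.58 Å. The forecast of 1.62 Å for Pd3-H5 at the saddle point proved 0.01 Å too long. C5-H5 is 1.15 Å before the step and 1.71 Å in the transition structure. For C5-H5 at the saddle the guess stood at 1.55 Å, 0.16 Å too short. I follow the carbon frame next. Pd3-C5 is 2.44 Å before the step and 2.28 Å in the transition state. At the saddle point Pd3-C2 is 2.12 Å; it is 2.01 Å before the step and 2.25 Å after the step. C2-C5 moves from 1.51 Å through 1.41 Å at the saddle to 1.36 Å. I finish with the chelate. Pd3-P1 goes from 2.25 Å through 2.33 Å at the transition state to 2.38 Å. Pd3-P6 measures 2.30 Å in the transition structure, against 2.37 Å before the step and 2.25 Å after the step. The angle C2-Pd3-P1 is 91° before the step, 93° at the saddle point and 87° after the step.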